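`C[C:1]1(C)[CH:4]=[CH:6][CH:5]=[C:3](c2ccc([N+](=O)[O-])cc2)[S:8]1`

Which bonds have to be made and broken, from S8-C1 round the ring to C5-C3? You can read them off the drawing: `C[C:1]1(C)[CH:4]=[CH:6][CH:5]=[C:3](c2ccc([N+](=O)[O-])cc2)[S:8]1>>C[C:1](C)=[CH:4]/[CH:6]=[CH:5]\[C:3](c1ccc([N+](=O)[O-])cc1)=[S:8]`. As drawn, from left to right, this step is a six-electron ring opening of a 2H-thiopyran, in which the bond from sulfur to the saturated ring carbon breaks, to an open-chain thiocarbonyl compound with a cis middle double bond.

Look at the left side. You have a six-membered ring of S8, C1, C4, C6, C5 and C3: five carbons and one sulfur. C1 is the saturated ring carbon; it carries two methyl groups and is bonded to S8 and C4. C3 carries a para-nitrophenyl group and is bonded to S8 and C5. What sits on S8? Nothing beyond its two ring bonds. C4, C6 and C5 each bear one hydrogen. Where are the double bonds of the ring? C4-C6 is one and C5-C3 is the other, with C6-C5 a single bond between them.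

Now, what has to break? S8-C1 is the one bond lost, and no pair of atoms in the drawing acquires a bond it lacked. What is new on the right side? An open chain runs from C1 through C4, C6, C5 and C3 to S8, which is now bonded to C3 alone. S8-C3 rises to a double bond. C1-C4 rises to a double bond, and C6-C5 rises to a double bond. C4-C6 drops to a single bond, and C5-C3 drops to a single bond.

B3LYP-D3(BJ)/def2-SVP, gas phase, for energies, geometries and harmonic frequencies alike; in this class one molecule passes through the saddle point, and both barriers count from the reactant at its lowest located minimum. A barrier with zero-point energy is the electronic barrier plus the change in the energy that vibrations retain at absolute zero. In electronic energy the barrier is 23.6 kcal/mol, with zero-point energy 22.2 kcal/mol: this step's correction comes to -1.4 kcal/mol. -1.4 kcal/mol is the median correction over 53 of the class's steps, and -1.5 kcal/mol to -1.2 kcal/mol holds four in five of them; the step told here lies inside that range. For a further step of the class: its electronic barrier less 1.4 kcal/mol, margin 0.2 kcal/mol: enough in at least four of five counted steps. Here: 22.2 kcal/mol with the median correction, 22.2 kcal/mol by the calculation: 0.0 kcal/mol apart, inside the margin. On the same geometries the more reliable ωB97M-V/def2-TZVP gives this step an electronic barrier of 31.2 kcal/mol.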